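`C[Si](C)(C)/[CH:5]=[CH:7]/[CH:2]=[CH2:3].N#C[C:9]#[CH:8]>>C[Si](C)(C)[C@@H:5]1[CH:7]=[CH:2][CH2:3][CH:8]=[C:9]1C#N`

`COB(OC)/[CH:5]=[CH:7]/[CH:2]=[CH2:3].N#C[C:9]#[CH:8]>>COB(OC)[C@H:5]1[CH:7]=[CH:2][CH2:3][CH:8]=[C:9]1C#N`

Read from left to right, both reactions drawn here are of one class: each is a Diels-Alder reaction with an alkyne as the dienophile.

One group is all that changes between the two drawings: in the trimethylsilyl member C5 carries a silicon atom with three methyl groups, and in the dimethoxyboryl member C5 carries a boron atom with two methoxy groups. Everything else is shared. Each diene is a chain of four carbons in the order C5, C7, C2, C3, with a double bond at each end of the chain, and C3 is a plain methylene end. The partner in both members is the same alkyne, with a triple bond between C8 and C9, a hydrogen on C8 and a cyano group on C9.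

Two bonds form in each reaction: C3-C8 forms at one end of the diene, and C5-C9 forms at the other. No bond breaks. C3-C2 drops to a single bond, C7-C5 drops to a single bond, C2-C7 rises to a double bond, and C8-C9 drops to a double bond. The changed group sits directly on C5, an atom that gains a new bond. Each product is a six-membered ring of C5, C7, C2, C3, C8 and C9, with its double bonds between C2 and C7 and between C8 and C9. In that ring C3 is a methylene, C5 carries a hydrogen and the changed group, and C9, right beside C5, keeps the cyano group.

A gap is called only where it is larger than 1.0 kcal/mol; a barrier means, for both members, the height above the separated molecules; electronic energy and the gas phase apply to every barrier here; no structure is optimised anew for either level: the geometries are those of B3LYP-D3(BJ)/def2-SVP.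

At B3LYP-D3(BJ)/def2-SVP the calculation gives 11.2 kcal/mol for the trimethylsilyl member and 11.1 kcal/mol for the dimethoxyboryl member; the gap, 0.1 kcal/mol, is too close to call.

The trimethylsilyl member comes to a barrier of 19.4 kcal/mol at ωB97M-V/def2-TZVP, the dimethoxyboryl member to one of 18.2 kcal/mol; the gap is 1.2 kcal/mol, and the lower barrier is the dimethoxyboryl member's.

Going from B3LYP-D3(BJ)/def2-SVP to ωB97M-V/def2-TZVP, the barrier of the trimethylsilyl member moves by +8.2 kcal/mol, that of the dimethoxyboryl member by +7.1 kcal/mol; the gap between the two, counted as the dimethoxyboryl member's barrier less the trimethylsilyl member's, changes from -0.1 kcal/mol to -1.2 kcal/mol, by 1.1 kcal/mol.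

Taking the counted pairs of the class together, 97 pairs of 133 reactions, by size, the median move is 5.7 kcal/mol for a barrier and 0.5 kcal/mol for a gap, and eight gaps of ten move by 0.9 kcal/mol or less; 62 of the pairs have a gap that is called at B3LYP-D3(BJ)/def2-SVP: at ωB97M-V/def2-TZVP the order is kept in 50 of these, turned round in 1 and too close to call in 11; this pair is one of those counted.

When a further pair of the class is taken up, what the gap is at B3LYP-D3(BJ)/def2-SVP serves as the estimate at ωB97M-V/def2-TZVP, and eight of ten stay within 0.9 kcal/mol of that; a barrier by itself moves by 5.7 kcal/mol in the median, at least twice as far as a gap (0.5 kcal/mol); none of these numbers says how accurate either level is.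

This pair's own move of the gap, 1.1 kcal/mol, lies beyond the 0.9 kcal/mol that covers eight cases of ten; the order of the two is too close to call at B3LYP-D3(BJ)/def2-SVP and called at ωB97M-V/def2-TZVP, with the dimethoxyboryl member the lower.

How often such an estimate holds was counted on some computed cases of the class; for further cases it may hold less often.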